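`FC(F)[CH2:4][OH:5].C1C[C:7](=[O:2])C1>>FC(F)[CH:4]=[O:5].C1C[CH:7]([OH:2])C1`

`C1CC1[CH2:4][OH:5].C1C[C:7](=[O:2])C1>>C1CC1[CH:4]=[O:5].C1C[CH:7]([OH:2])C1`

The two reactions drawn here belong to one class: read from left to right, each is an uncatalysed transfer of two hydrogens from an alcohol to a carbonyl group.

Both reactions have the same carbonyl partner, cyclobutanone, a ketone whose carbons form a four-membered ring. In it, the ring carbon C7 carries O2 by a double bond. Both alcohols also share the same reacting unit: the carbon C4 bears H4 and the hydroxyl oxygen O5, and O5 bears H5. In both reactions, H4-C7 forms and H5-O2 forms, while H4-C4 breaks and O5-H5 breaks. C4-O5 rises to a double bond, and C7-O2 drops to a single bond. The one group that is changed stands directly on C4, the carbon whose bond to H4 breaks. In the difluoromethyl member this group is difluoromethyl, and the alcohol is difluoroethanol. In the cyclopropyl member it is a cyclopropyl ring, and the alcohol is cyclopropylmethanol. No bond within either group forms or breaks as drawn. The difluoromethyl member yields difluoroacetaldehyde, and the cyclopropyl member yields cyclopropanecarbaldehyde. The second product of each member is cyclobutanol, with C7 bearing the former H4 and O2 bearing the former H5.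

The barriers are given at B3LYP-D3(BJ)/def2-SVP, in the gas phase, all of them; the two barriers have the same kind of zero: the separated molecules; a gap is called only where it is larger than 1.0 kcal/mol; both kinds of energy are computed on one set of geometries, optimised at B3LYP-D3(BJ)/def2-SVP, with the harmonic frequencies from there; a zero-point-corrected energy holds the electronic energy and the zero-point energy of the harmonic vibrations. For the difluoromethyl member the barrier in electronic energy is 24.8 kcal/mol, for the cyclopropyl member it is 21.8 kcal/mol; between the two lies a gap of 3.0 kcal/mol, the cyclopropyl member being the lower. The difluoromethyl member comes to a barrier of 22.4 kcal/mol in the zero-point-corrected energy, the cyclopropyl member to one of 19.3 kcal/mol; the cyclopropyl member's is the lower by 3.1 kcal/mol. From electronic energy to the zero-point-corrected energy the difluoromethyl member's barrier moves by -2.4 kcal/mol and the cyclopropyl member's by -2.5 kcal/mol; with its sign, as the cyclopropyl member's barrier less the difluoromethyl member's, the gap reads -3.0 kcal/mol and then -3.1 kcal/mol: a move of 0.1 kcal/mol. Over 250 counted pairs, made of 226 reactions of this class, 2.5 kcal/mol is the median size of a barrier's move and 0.2 kcal/mol that of a gap's; eight of ten gaps move by 0.3 kcal/mol or less; where the gap is called in electronic energy, in 136 pairs, the order holds in the zero-point-corrected energy in 118, turns in none and is too close to call in 18; the count takes in this pair too. As for a further pair of this class, the estimate of the gap in the zero-point-corrected energy is the gap in electronic energy, to within 0.3 kcal/mol in eight cases of ten; a single barrier is another matter: its median move, 2.5 kcal/mol, is at least twice the gap's, 0.2 kcal/mol; what is counted is what the change of the kind of energy does to a pair's gap, not the error of the harmonic treatment. With 0.1 kcal/mol, the move of this pair's gap lies within the allowance of 0.3 kcal/mol; and the order stands: the lower barrier is the cyclopropyl member's in electronic energy and in the zero-point-corrected energy.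

How often such an estimate holds was counted on some computed cases of the class; for further cases it may hold less often.

On the same geometries the more reliable ωB97M-V/def2-TZVP gives electronic barriers of 34.6 kcal/mol for the difluoromethyl member and 30.5 kcal/mol for the cyclopropyl member.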